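The 3-pyridyl member: `C/[N+:9]([CH2-:8])=[CH:3]/[C:4](C)=[O:6].c1cncc([C:10]#[CH:5])c1>>C[N:9]1[CH2:8][C:10](c2cccnc2)=[CH:5][C@H:3]1[C:4](C)=[O:6]`

The methoxy member: `C/[N+:9]([CH2-:8])=[CH:3]/[C:4](C)=[O:6].CO[C:10]#[CH:5]>>CO[C:10]1=[CH:5][C@H:3]([C:4](C)=[O:6])[N:9](C)[CH2:8]1`

One class holds both reactions shown: taken from left to right as drawn, either one is a 1,3-dipolar cycloaddition of an azomethine ylide to an alkyne.

Same in both members: the ylide on the left-hand side, `C/[N+:9]([CH2-:8])=[CH:3]/[C:4](C)=[O:6]`. C8 is a methylene end with the formal negative charge, N9 holds the formal positive charge and a methyl group, and N9 is double-bonded to C3, which carries the acetyl group (C4, O6). Its partner in each case is a terminal alkyne, with C5 as the carbon that has the hydrogen and C10 as the substituted one. Right-hand side, in both: one neutral molecule. It is a five-membered ring with one nitrogen. Round the ring the atoms are N9, C8, C10, C5, C3. New on the right are two bonds, C3-C5 and C8-C10. Nothing between labelled atoms is cut outright: C5-C10 is triple on the left and double on the right, and N9 is double-bonded to C3 on the left and singly bonded to it on the right, with both formal charges gone. The one changed group sits on C10. In the 3-pyridyl member it is the 3-pyridyl group, joined through a ring carbon; in the methoxy member it is the methoxy group, joined through its oxygen. On the left it stands on the alkyne carbon C10; on the right it stands on C10 as a ring atom. On both sides that is an atom whose bonds change.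

Lower means further towards the negative; at 1.0 kcal/mol or less apart, two reaction energies are too close to call; the same structures, those optimised at B3LYP-D3(BJ)/def2-SVP, are used at both levels; gas phase and electronic energy are common to the four reaction energies; one definition serves both members: right-hand side less left-hand side, taken between the separate, relaxed molecules of the two sides. For the reaction energy at B3LYP-D3(BJ)/def2-SVP the calculation returns -68.8 kcal/mol for the 3-pyridyl member and -78.8 kcal/mol for the methoxy member: a difference of 10.0 kcal/mol, and the methoxy member lies lower. At B3LYP-D3(BJ)/def2-TZVP the 3-pyridyl member shows a reaction energy of -61.6 kcal/mol, the methoxy member one of -71.8 kcal/mol: the methoxy member is lower in reaction energy by 10.2 kcal/mol. The difference, the methoxy member's reaction energy less the 3-pyridyl member's, is what a formal exchange would cost or give: the methoxy member's reaction forwards together with the 3-pyridyl member's backwards. Putting B3LYP-D3(BJ)/def2-TZVP in place of B3LYP-D3(BJ)/def2-SVP shifts the 3-pyridyl member's reaction energy by +7.2 kcal/mol and the methoxy member's by +7.0 kcal/mol; the difference between the two changes by 0.2 kcal/mol, from -10.0 kcal/mol to -10.2 kcal/mol. From 374 reactions of this class 545 pairs were formed and counted: 0.5 kcal/mol is the median size of a difference's change, 7.3 kcal/mol that of a reaction energy's shift; in eight pairs out of ten the change is 0.9 kcal/mol or less; 468 pairs can be ranked at B3LYP-D3(BJ)/def2-SVP, and at B3LYP-D3(BJ)/def2-TZVP the ranking is unchanged in 448, reversed in none and lost, as too close, in 20; this pair is part of that count. Given a further pair from this class, the difference at B3LYP-D3(BJ)/def2-TZVP can be put equal to the one at B3LYP-D3(BJ)/def2-SVP, a rule that is off by 0.9 kcal/mol or less eight times out of ten; the ranking is kept in 448 of 468 ranked pairs; for a single reaction energy the median shift is 7.3 kcal/mol, two times the difference's 0.5 kcal/mol or more; agreement between the two settings is counted; the accuracy of either level is a separate matter. For this pair the rule is off by 0.2 kcal/mol, a miss within the 0.9 kcal/mol that covers eight pairs in ten; the ranking is the same both times: the methoxy member lies lower at B3LYP-D3(BJ)/def2-SVP and at B3LYP-D3(BJ)/def2-TZVP.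

How often such an estimate holds was counted on some computed cases of the class; for further cases it may hold less often.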